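Student: How high is the barrier of this step, and how much does that number depend on the level of theory?

Tutor: Two new bonds have to be made in `c1ccc([CH:4]=[N+:7]=[N-:6])cc1.C[C:9]#[C:3]c1ccoc1>>C[C:9]1=[C:3](c2ccoc2)[C@H:4](c2ccccc2)[N:7]=[N:6]1`: C4-C3 and N6-C9. No bond breaks as drawn. C4-N7 drops to a single bond. C3-C9 is a triple bond in the alkyne `C[C:9]#[C:3]c1ccoc1` and a double bond in the product `C[C:9]1=[C:3](c2ccoc2)[C@H:4](c2ccccc2)[N:7]=[N:6]1`. In that product, C9, C3, C4, N7 and N6 make up a ring of five atoms.

The step drawn here, read from left to right, is a 1,3-dipolar cycloaddition of a diazo compound to an alkyne.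

At the saddle point of this step, the reacting atoms form a ring of five atoms. That saddle point and the minima on both sides were optimised at B3LYP-D3(BJ)/def2-SVP, and every other level here is a single point on those structures. Two questions are open. How high does the saddle point stand above the separated molecules? And what does each single point give for the same structures?

One convention comes first: the setting, unless another is named: electronic energy, B3LYP-D3(BJ)/def2-SVP, the gas phase, with a barrier measured from the separated molecules.

The level that found the structures gives a barrier that comes to 14.2 kcal/mol above the separated molecules, in electronic energy at B3LYP-D3(BJ)/def2-SVP in the gas phase. Replace its basis set and the first single point yields a barrier that comes to 12.4 kcal/mol above the separated molecules, in electronic energy at B3LYP-D3(BJ)/6-31G(d)//B3LYP-D3(BJ)/def2-SVP in the gas phase. A second basis set brings a barrier that comes to 16.6 kcal/mol above the separated molecules, in electronic energy at B3LYP-D3(BJ)/def2-TZVP//B3LYP-D3(BJ)/def2-SVP in the gas phase. The third single point shows a barrier that comes to 17.4 kcal/mol above the separated molecules, in electronic energy at M06-2X/6-311+G(d,p)//B3LYP-D3(BJ)/def2-SVP in the gas phase. The fourth shows a barrier that comes to 20.4 kcal/mol above the separated molecules, in electronic energy at M06-2X/def2-TZVP//B3LYP-D3(BJ)/def2-SVP in the gas phase.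

Now the reaction energies, level by level in the same order. The structures' own level yields a reaction energy of -49.9 kcal/mol between the separate, relaxed molecules of the two sides, in electronic energy at B3LYP-D3(BJ)/def2-SVP in the gas phase. The first single point brings a reaction energy of -54.4 kcal/mol between the separate, relaxed molecules of the two sides, in electronic energy at B3LYP-D3(BJ)/6-31G(d)//B3LYP-D3(BJ)/def2-SVP in the gas phase. The second brings a reaction energy of -45.3 kcal/mol between the separate, relaxed molecules of the two sides, in electronic energy at B3LYP-D3(BJ)/def2-TZVP//B3LYP-D3(BJ)/def2-SVP in the gas phase. The third shows a reaction energy of -50.9 kcal/mol between the separate, relaxed molecules of the two sides, in electronic energy at M06-2X/6-311+G(d,p)//B3LYP-D3(BJ)/def2-SVP in the gas phase. The fourth shows a reaction energy of -47.2 kcal/mol between the separate, relaxed molecules of the two sides, in electronic energy at M06-2X/def2-TZVP//B3LYP-D3(BJ)/def2-SVP in the gas phase.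

What separates each barrier from the one at the structures' own level? In the same order of levels, going from B3LYP-D3(BJ)/def2-SVP to B3LYP-D3(BJ)/6-31G(d)//B3LYP-D3(BJ)/def2-SVP, in electronic energy in the gas phase, lowers the barrier, counted from the separated molecules, by 1.8 kcal/mol. For the second single point, going from B3LYP-D3(BJ)/def2-SVP to B3LYP-D3(BJ)/def2-TZVP//B3LYP-D3(BJ)/def2-SVP, in electronic energy in the gas phase, raises the barrier, counted from the separated molecules, by 2.4 kcal/mol. For the third, going from B3LYP-D3(BJ)/def2-SVP to M06-2X/6-311+G(d,p)//B3LYP-D3(BJ)/def2-SVP, in electronic energy in the gas phase, raises the barrier, counted from the separated molecules, by 3.2 kcal/mol. And for the fourth, going from B3LYP-D3(BJ)/def2-SVP to M06-2X/def2-TZVP//B3LYP-D3(BJ)/def2-SVP, in electronic energy in the gas phase, raises the barrier, counted from the separated molecules, by 6.2 kcal/mol.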